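`O=c1o[cH:2][c:9](-c2ccccc2)[cH:1][cH:4]1.FC(F)[C:6]#[CH:8]>>O=C1O[C@@H:2]2[C:9](c3ccccc3)=[CH:1][C@H:4]1[CH:8]=[C:6]2C(F)F`

`O=c1o[cH:2][c:9](C(F)(F)F)[cH:1][cH:4]1.FC(F)[C:6]#[CH:8]>>O=C1O[C@H:2]2[C:9](C(F)(F)F)=[CH:1][C@@H:4]1[CH:8]=[C:6]2C(F)F`

Taken from left to right as drawn, the one reaction is a Diels-Alder reaction of a 2-pyrone with an alkyne and so is the other.

The single change between the two structures stands on C9: the phenyl member carries a phenyl group there, the trifluoromethyl member a trifluoromethyl group. Each left-hand side holds two separate molecules, a pyrone and an alkyne. The pyrone is a six-membered ring of the ring oxygen, the carbonyl carbon and the four carbons C4, C1, C9 and C2, with C2 bound to the ring oxygen and C4 to the carbonyl carbon. The alkyne has C8 as its terminal carbon, bearing hydrogen, and C6 bearing a difluoromethyl group. Each right-hand side holds one bicyclic molecule, in which C2 and C4 are linked by three bridges of two atoms each: C9 and C1, C6 and C8, the ring oxygen and the carbonyl carbon. In both reactions the new bonds are C4-C8 and C2-C6, and no link between two atoms is gone. C8-C6 drops from a triple to a double bond, C4-C1 and C9-C2 each drop to a single bond, and C1-C9 rises to a double bond. The changed group sits on C9 on both sides: on an atom of two bonds that change, C1-C9 and C9-C2, and next to C2, one end of the new bond C2-C6.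

For both members the reaction energy is taken between the separate, relaxed molecules of the two sides, right-hand side less left-hand side; the level B3LYP-D3(BJ)/def2-SVP and the gas phase are common to the four reaction energies; the four numbers rest on the structures optimised at B3LYP-D3(BJ)/def2-SVP, on which the harmonic frequencies are computed at the same level; which member has the lower, that is the more negative, reaction energy is said only for differences above 1.0 kcal/mol; zero-point correction means adding, for each molecule, the energy that its harmonic vibrations keep at absolute zero.

In electronic energy the reaction energy of the phenyl member is -45.0 kcal/mol and that of the trifluoromethyl member -43.3 kcal/mol: a difference of 1.7 kcal/mol, and the phenyl member lies lower.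

In the zero-point-corrected energy, -40.7 kcal/mol is computed as the reaction energy of the phenyl member, -38.9 kcal/mol as that of the trifluoromethyl member, so that the phenyl member lies 1.8 kcal/mol lower.

The difference, the trifluoromethyl member's reaction energy less the phenyl member's, is what a formal exchange would cost or give: the trifluoromethyl member's reaction forwards together with the phenyl member's backwards.

On going from electronic energy to the zero-point-corrected energy the reaction energy of the phenyl member shifts by +4.3 kcal/mol, the one of the trifluoromethyl member by +4.4 kcal/mol; the difference between the two changes by 0.1 kcal/mol, from +1.7 kcal/mol to +1.8 kcal/mol.

From 315 reactions of this class 533 pairs were formed and counted: a reaction energy shifts by 4.2 kcal/mol in the median, a difference by 0.2 kcal/mol (sizes only); eight in ten differences change by 0.6 kcal/mol at most; a lower member can be named in electronic energy in 414 pairs: in the zero-point-corrected energy the same member is lower in 393, the other in none, and the call is too close in 21; that count includes this pair.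

In the case of one more pair from this class, estimate the difference in the zero-point-corrected energy by the one in electronic energy; eight times out of ten the two lie within 0.6 kcal/mol; the lower member stays the lower in 393 of 414 pairs that can be ranked; one reaction energy alone shifts by 4.2 kcal/mol in the median, at least double the 0.2 kcal/mol of a difference; the counts compare one setting with the other and give no verdict on the harmonic treatment.

This pair's own difference changes by 0.1 kcal/mol between the two settings, within the rule's 0.6 kcal/mol; and the phenyl member keeps the lower reaction energy from electronic energy to the zero-point-corrected energy.

How often such an estimate holds was counted on some computed cases of the class; for further cases it may hold less often.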